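`c1cc(/[CH:5]=[CH:1]/[CH2:7][O:3][CH:2]=[CH2:4])co1`

C4-C5 forms and O3-C7 breaks. In the same step C2-O3 rises to a double bond, C7-C1 rises to a double bond, C4-C2 drops to a single bond and C1-C5 drops to a single bond. The starting material is `C=COC/C=C/c1ccoc1`, or with the reacting atoms labelled, `c1cc(/[CH:5]=[CH:1]/[CH2:7][O:3][CH:2]=[CH2:4])co1`. It is a small ether. On one side of O3 stands a vinyl group, made of C2, which holds one hydrogen, and its methylene end C4. On the other side stands the methylene carbon C7, which carries C1, and C1 is joined by a trans double bond to C5. C5 holds the one ring in the molecule, a furan of five atoms with one oxygen, attached through a ring carbon that is not next to the ring oxygen. The furan is the only substituent on the reacting chain: C1, C2 and C5 each carry one hydrogen, and C4 and C7 carry two each. The reacting atoms form a ring of six atoms at the transition state, in a boat shape.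

The product is `C=C[C@@H](CC=O)c1ccoc1`, labelled `c1cc([C@H:5]([CH2:4][CH:2]=[O:3])[CH:1]=[CH2:7])co1`. O3 is now the oxygen of an aldehyde, with C2 as its carbon and the hydrogen on C2 still in place. C4 is a methylene between that aldehyde carbon and C5. The former ether carbon C7 is now the methylene end of a vinyl group, with C1 as its inner carbon, and this vinyl group hangs on C5. C5 therefore carries four different groups: hydrogen, the furan ring, the vinyl group and the chain through C4 to the aldehyde. The furan ring stays on C5 through the same ring carbon, and C5 is a stereocentre in the product, drawn as one enantiomer.

54 reactions that we have computed ourselves make up a card of this reaction's class: each, as drawn, a Claisen-type [3,3]-sigmatropic rearrangement of an allyl vinyl or allyl aryl ether, sulfide or amine, each with a path that joins its two ends; all of them are computed here along the path that passes through a boat-shaped saddle point, start from a 6-substituted allyl vinyl ether, and vary in the (E) group on the end carbon of the allyl part. At ωB97M-V/def2-TZVP//B3LYP-D3(BJ)/def2-SVP in the gas phase, all energies are electronic; a barrier counts from the minimum at the reactant end of the path. Eight of ten barriers of the card lie between 35.6 kcal/mol and 38.0 kcal/mol; the median is 37.1 kcal/mol. The card's test on itself: each member is left out in turn and given the median of the others; the mean absolute error is 0.7 kcal/mol, and 93% of the estimates lie within two kcal/mol. Made without this reaction, the estimate is 37.1 kcal/mol. Calculated, the barrier is 37.4 kcal/mol. Against the card's middle eight tenths this barrier lies inside the span. The estimate missed by 0.3 kcal/mol, too low; that is smaller than the card's mean error of 0.7 kcal/mol. At the saddle point, for C4-C5 eight of ten of the card's reactions have 2.40 Å to 2.48 Å, the card estimates 2.45 Å, and the calculation gives 2.47 Å; for O3-C7 eight of ten of the card's reactions have 1.98 Å to 2.08 Å, the card estimates 2.03 Å, and the calculation gives 2.07 Å. By how far its bonds have changed, this is a central transition state.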